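Exam question: how high is the barrier of the step below at four levels of theory, and how far does each of them stand from the level at which the geometry was optimised?

The step is `C=C/[CH:5]=[C:7](c1c(F)c(F)c(F)c(F)c1F)\[CH:1]=[CH:4]/[CH3:9]>>C=C[CH2:5]/[C:7](c1c(F)c(F)c(F)c(F)c1F)=[CH:1]\[CH:4]=[CH2:9]`. On the left, a pentafluorophenyl group sits on C7 and a vinyl group on C5, and a double bond joins these two carbons. C7 also carries C1, which is doubly bonded to C4, and C4 carries the methyl carbon C9, the atom that holds H9. The reacting carbons thus run in an open chain from C5 through C7, C1 and C4 to C9. As drawn, from left to right, this step is a [1,5]-sigmatropic hydrogen shift. On the right, the former H9 stands on C5, now a methylene carbon between the vinyl group and C7, and C9 is a methylene end. Reading the two sides against each other, H9-C5 forms and H9-C9 breaks. C9-C4 rises to a double bond, and C1-C7 rises to a double bond. C4-C1 drops to a single bond, and C7-C5 drops to a single bond.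

An energy is needed now. The level is B3LYP-D3(BJ)/def2-SVP in the gas phase and the energies are given in electronic energy, unless something else is named; a barrier is counted from the reactant at its lowest located minimum. The saddle point and the minima on both sides were optimised at B3LYP-D3(BJ)/def2-SVP, and each further level is a single point on those structures. What barrier does each level give? What reaction energy? How large is each shift against the level of the optimisation?

Starting from the level of the optimisation, the calculation gives a 39.0 kcal/mol barrier in electronic energy above the reactant at its lowest located minimum at B3LYP-D3(BJ)/def2-SVP in the gas phase. A change of basis set comes next, and the single points there give a 40.3 kcal/mol barrier in electronic energy above the reactant at its lowest located minimum at B3LYP-D3(BJ)/def2-TZVP//B3LYP-D3(BJ)/def2-SVP in the gas phase. A change of functional on the basis set of the optimisation gives a 37.1 kcal/mol barrier in electronic energy above the reactant at its lowest located minimum at PBE0-D3(BJ)/def2-SVP//B3LYP-D3(BJ)/def2-SVP in the gas phase. The fourth level has a new functional and a new basis set, and for it the calculation finds a 41.4 kcal/mol barrier in electronic energy above the reactant at its lowest located minimum at ωB97M-V/def2-TZVP//B3LYP-D3(BJ)/def2-SVP in the gas phase.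

The two end points come next, in the same order of levels. The level of the optimisation gives a 4.2 kcal/mol reaction energy in electronic energy between the separate, relaxed molecules of the two sides at B3LYP-D3(BJ)/def2-SVP in the gas phase. The change of basis set brings a 4.3 kcal/mol reaction energy in electronic energy between the separate, relaxed molecules of the two sides at B3LYP-D3(BJ)/def2-TZVP//B3LYP-D3(BJ)/def2-SVP in the gas phase. The change of functional brings a 4.3 kcal/mol reaction energy in electronic energy between the separate, relaxed molecules of the two sides at PBE0-D3(BJ)/def2-SVP//B3LYP-D3(BJ)/def2-SVP in the gas phase. The fourth level brings a 2.3 kcal/mol reaction energy in electronic energy between the separate, relaxed molecules of the two sides at ωB97M-V/def2-TZVP//B3LYP-D3(BJ)/def2-SVP in the gas phase.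

That leaves the shifts of the barrier, level by level. For the change of basis set, set against B3LYP-D3(BJ)/def2-SVP, B3LYP-D3(BJ)/def2-TZVP//B3LYP-D3(BJ)/def2-SVP raises the barrier, counted from the reactant at its lowest located minimum, by 1.3 kcal/mol, both in electronic energy in the gas phase. For the change of functional, set against B3LYP-D3(BJ)/def2-SVP, PBE0-D3(BJ)/def2-SVP//B3LYP-D3(BJ)/def2-SVP lowers the barrier, counted from the reactant at its lowest located minimum, by 1.9 kcal/mol, both in electronic energy in the gas phase. For the fourth level, set against B3LYP-D3(BJ)/def2-SVP, ωB97M-V/def2-TZVP//B3LYP-D3(BJ)/def2-SVP raises the barrier, counted from the reactant at its lowest located minimum, by 2.4 kcal/mol, both in electronic energy in the gas phase.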